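How high is the barrier of this step, and is that one number or several?

Take the reaction as drawn: `n1c[n:8]c2n(ncc2c1Nc1ccc(cc1)OC(F)(F)F)C(C)(C)C.C([CH2:3][Br:9])=C>>c12cnn(c2[n+:8](cnc1Nc1ccc(cc1)OC(F)(F)F)[CH2:3]C=C)C(C)(C)C.[Br-:9]`. In the substrate, N8 is a ring nitrogen with two carbon neighbours: a ring carbon that bears hydrogen and a ring-fusion carbon, and that fusion carbon carries the ring nitrogen with the tert-butyl group. In the allyl bromide, C3 is a methylene carbon that holds Br9 and a vinyl group. Between the two sides, the bond N8-C3 forms and C3-Br9 breaks. In the product N8 carries a formal positive charge, and the bromide ion appears as the second product.

In kind, the step is an SN2 attack on an alkyl halide by the ring nitrogen of a pyridine-type ring.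

How high does the saddle point between these two sides stand? And what becomes of that height when the kind of energy or the zero of the count changes?

A word on convention: gas-phase electronic energy is meant, counted from the separate molecules, unless noted. The neural network potential OrbMol v2 yielded both geometries and energies. On that footing the step carries a barrier of 36.3 kcal/mol, in electronic energy, above the separated molecules. The path started from a single starting conformer.

Now go from the bare electronic energy to free energy. In the treatment of low modes after Grimme, each vibration's entropy lies between that of a harmonic oscillator and that of a free rotor, the softer vibrations nearer the rotor, while zero-point energy and enthalpy stay harmonic. With this treatment the calculation finds a barrier of 50.3 kcal/mol, in free energy (low modes treated after Grimme, 298 K, 1 atm), above the isolated molecules. The barrier from the separated molecules climbs by 14.0 kcal/mol when free energy takes the place of electronic energy.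

Then the second question: what stands beneath the saddle point? Two partners offer two zeros for one and the same saddle point, the molecules apart or the pair that they form. From the complex of both partners the electronic barrier is 5.1 kcal/mol higher than from the isolated molecules. The computed figure here is a barrier of 41.4 kcal/mol, in electronic energy, above the two partners' complex. Its companion in the other kind of energy is a barrier of 42.7 kcal/mol, in free energy, above the two partners' complex. The potential imitates ωB97M-V in def2-TZVPD.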